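Looking at `C[C@H]1[C@H]([N+](=O)[O-])[C@@H:8]2[C:5](=O)[O:6][C@H:4]1[CH:3]=[CH:2]2>>O=[C:5]=[O:6].C[C@H]1[C@H]([N+](=O)[O-])[CH:8]=[CH:2][CH:3]=[CH:4]1`, what becomes of C8-C5 and C4-O6, and what stands on each side of the arrow?

The step drawn here, read from left to right, is a retro-Diels-Alder loss of carbon dioxide from the bicyclic adduct of a 2-pyrone and an alkene.

Take the two bonds that break: C8-C5 and C4-O6. No bond forms between atoms that stand unbonded on the reactant side. The reactant, `C[C@H]1[C@H]([N+](=O)[O-])[C@H:8]2[CH:2]=[CH:3][C@@H:4]1[O:6][C:5]2=O`, is one bicyclic molecule in which C8 and C4 are the bridgehead carbons, joined by three bridges of two atoms each. One bridge is the alkene of C2 and C3. A second is the ester link of C5 and O6, with the carbonyl oxygen on C5. The third is a pair of saturated ring carbons. Breaking C8-C5 and C4-O6 frees the ester link as `O=[C:5]=[O:6]`, and in that molecule O6-C5 rises to a double bond. The other product is `C[C@@H]1[CH:4]=[CH:3][CH:2]=[CH:8][C@H]1[N+](=O)[O-]`, a six-membered ring of carbon atoms holding two conjugated double bonds. Within that ring, C8-C2 and C3-C4 each rise to a double bond, and C2-C3 drops to a single bond. C8 and C4 each carry one hydrogen on both sides of the arrow; they are stereocentres in the reactant and alkene carbons in the diene. The nitro group stands on the ring carbon bonded to C8, and the methyl group on the ring carbon bonded to C4.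

Both reaction energies are taken between the separate, relaxed molecules of the two sides, the reactant side's energy being taken off the product side's; a single level serves throughout, B3LYP-D3(BJ)/def2-SVP in the gas phase, for geometries and harmonic frequencies too; the class is one in which one molecule becomes two; 298.15 K, every species an ideal gas at 1 atm. The correction of this step is -15.1 kcal/mol: its reaction energy is -5.1 kcal/mol in electronic energy and -20.2 kcal/mol in free energy. -12.7 kcal/mol is the entropy term by itself: splitting one molecule into two trades vibration for translation and rotation; beside the entropy term stands -2.4 kcal/mol of zero-point energy and thermal enthalpy. Whatever the class, over 8,144 computed steps in which one molecule becomes two, the largest with 24 non-hydrogen atoms, the middle one of the corrections is -15.1 kcal/mol; four in five stay between -17.1 kcal/mol and -13.3 kcal/mol; where no class is known, take 15.1 kcal/mol off the electronic reaction energy and keep a margin of 2.0 kcal/mol. That margin comes from the steps counted, most of which lose a small molecule, and does not hold for every class: many steps that split a molecule take off about 18 kcal/mol. For the 384 steps counted in this class alone the correction has a median of -15.2 kcal/mol and spans -15.6 kcal/mol to -14.8 kcal/mol in four cases of five; this step lies inside that range. For a further step of the class: take 15.2 kcal/mol off its electronic reaction energy to obtain the one in free energy; margin 0.4 kcal/mol (how far that range reaches from its median); neither margin says how accurate a reaction energy is at this level: each measures the spread of the correction. On this step the rule by the count of molecules gives -20.2 kcal/mol, which is the computed value to the tenth. Worked with the class's median, -5.1 kcal/mol less 15.2 kcal/mol comes to -20.3 kcal/mol, 0.1 kcal/mol from the computed -20.2 kcal/mol, inside the class's margin of 0.4 kcal/mol; the nearer estimate is the coarser one.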